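Bonds to make and break in `COc1ccc([C-:9]([CH:4]=[CH2:2])[N+:7]#[C:5]C)cc1>>COc1ccc([C:9]2=[CH:4][CH2:2][C:5](C)=[N:7]2)cc1`: C5-C2 forms, C4-C2 drops to a single bond, C9-C4 rises to a double bond, and C5-N7 goes from drawn triple to drawn double, with no bond drawn as breaking outright. Now the starting molecule, for my own later reference. It is an open chain with two formal charges, minus on C9 and plus on N7. C9 is the branch point and carries three things: a phenyl ring with a methoxy group para to C9, a vinyl group made up of C4 and its methylene end C2, and N7. From N7 the chain runs on to C5, which bears a methyl group. The product is neutral, and what is new in it is a ring of five atoms. In that ring C2 is a saturated methylene between C4 and C5, C5 is an imine carbon, N7 is an uncharged imine nitrogen, and C9 is an alkene carbon, with C4 as its alkene partner carrying one hydrogen.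

This reaction's class has a card (a summary in numbers, counted over reactions of one class), which rests on 42 reactions of our own computing; each is, as drawn, a 1,5-electrocyclisation of a C-vinyl nitrile ylide; they all start from a C-vinyl nitrile ylide with methyl on the nitrile carbon and a second group on the carbanion carbon. A barrier counts from the minimum at the reactant end of the path; all energies are electronic, at ωB97M-V/def2-TZVP//B3LYP-D3(BJ)/def2-SVP in the gas phase. 8.9 kcal/mol is the card's median barrier, and 7.8 kcal/mol to 9.3 kcal/mol holds eight of ten of its barriers. Tried on its own members, each left out in turn, the median of the others misses the calculated barrier by 0.4 kcal/mol on the mean; 98% of these estimates lie within two kcal/mol. For this reaction, left out of the count, the card says 8.9 kcal/mol. This reaction's calculated barrier is 8.8 kcal/mol. This barrier lies inside the span in which eight of ten of the card's barriers lie. The estimate stands 0.1 kcal/mol too high, which is smaller than the 0.4 kcal/mol that the card errs by on the mean. At the saddle point, C5-C2 measures 2.41 Å to 2.47 Å in eight of ten of the card's reactions, 2.43 Å by the card's estimate and 2.43 Å in the calculation.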